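`FC(F)(F)/[CH:1]=[CH:6]/COC/[CH:8]=[CH:3]/[CH:2]=[CH:7]/Cl`

What happens along the path of the step below, which bonds change, where does its transition state lie and how high is its barrier?

C1 carries the trifluoromethyl group and is joined by a double bond to C6. C6 carries a methylene group, whose oxygen leads on to a second methylene group on C8. C8 opens the chain C8, C3, C2, C7, in which C8-C3 and C2-C7 are drawn double and C3-C2 is drawn single. C7, at the other end of that chain, carries the chlorine. The step as drawn is `FC(F)(F)/[CH:1]=[CH:6]/COC/[CH:8]=[CH:3]/[CH:2]=[CH:7]/Cl>>FC(F)(F)[C@H:1]1[C@@H:6]2COC[C@H:8]2[CH:3]=[CH:2][C@H:7]1Cl`. As drawn, from left to right, this step is an intramolecular Diels-Alder reaction.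

Two bonds form: C8-C6 joins the two carbons that carry the tether, and C7-C1 joins the carbon with the chlorine to the carbon with the trifluoromethyl group. C8-C3, C2-C7 and C6-C1 each drop to a single bond, and C3-C2 rises to a double bond. The drawn product holds a six-membered carbocycle fused to a five-membered ring that contains the oxygen.

The forecaster expected C8-C6 to change before C7-C1, because the tether would hold C8 and C6 close together. It reasoned that the chlorine on C7 would hold C7-C1 back. The forecaster assumed that the path would run in a single stage through one transition state. That transition state should be central between the two ends. The forecaster reasoned that the trans approach would tax the short tether. It expected the trifluoromethyl and chloro substituents to add to the barrier as well.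

Now to the calculation. The setting, unless another is named: electronic energy, B3LYP-D3(BJ)/def2-SVP, the gas phase, with a barrier measured from the minimum at the reactant end of the path. By bond order is meant the Wiberg bond order in the IAO basis, by charge the IAO charge.

The pairs to watch are C8-C6 and C7-C1: once 26% of the stretch of the path in which the bonds change lies behind, the electronic energy at B3LYP-D3(BJ)/def2-SVP in the gas phase has come to 16.2 kcal/mol above the minimum at the reactant end of the path; C8-C6 measures 2.35 Å (bond order 0.15), C7-C1 measures 2.65 Å (0.11).

Where does the transition state lie? The transition state lies at 47% of the stretch of the path in which the bonds change. The blind forecast that the transition state would be central does not hold: judged by how far the bond changes have come at the transition state, 36% on average (under 40% early, over 60% late), the transition state is early; the per cent of the stretch says where it lies on the way, which is another measure.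

How high is the barrier? The calculation gives a 24.4 kcal/mol barrier above the minimum at the reactant end of the path, in electronic energy at ωB97M-V/def2-TZVP//B3LYP-D3(BJ)/def2-SVP in the gas phase. Beside it stands a 19.9 kcal/mol barrier above the minimum at the reactant end of the path, in electronic energy at B3LYP-D3(BJ)/def2-SVP in the gas phase. The blind forecast of 28.0 kcal/mol for the barrier in electronic energy above the minimum at the reactant end of the path at B3LYP-D3(BJ)/def2-SVP in the gas phase was 8.1 kcal/mol too high.

Do C8-C6 and C7-C1 change together or one after the other? C8-C6 is half changed at 52% of the stretch of the path in which the bonds change, while C7-C1 is half changed at 59% of that stretch. On the sequence, the blind forecast that C8-C6 would change before C7-C1 along the path has the numbers leaning in its favour: they put C8-C6 ahead, though not by enough on every measure for a firm call. The forecast that the path would run in one stage holds: the path has a single stage.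

Then, for C8-C6 and C7-C1, once 73% of the stretch of the path in which the bonds change lies behind, the electronic energy at B3LYP-D3(BJ)/def2-SVP in the gas phase has come to 6.7 kcal/mol above the minimum at the reactant end of the path; C8-C6 measures 1.75 Å (bond order 0.81), C7-C1 measures 2.14 Å (0.67).

The point at 73% of that stretch is not the path's end: its energy stands 35.5 kcal/mol above the minimum at the product end of the path. Next comes a -28.8 kcal/mol reaction energy between the minima at the two ends of the path, in electronic energy at B3LYP-D3(BJ)/def2-SVP in the gas phase.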